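On seeing `Br[C:2]([CH2:1][CH2:4][CH:3]=[CH2:6])=[CH2:5]` and `Br[C:2](=[CH2:1])[CH2:5][CH2:6][CH:3]=[CH2:4]`, the forecaster thought of a shift in which a chain of six carbon atoms reorganises within one step. The drawn structures say what must happen. C4-C1, the single bond between the two methylene groups, breaks. C6-C5, between the two terminal alkene carbons, forms. C3-C4 and C1-C2 each rise to a double bond, while C6-C3 and C2-C5 each drop to a single bond. The bromine stays on C2 throughout, and the product has the same connectivity as the reactant.

The forecaster reasoned that a reaction leading back to the same molecule should have a symmetric transition state. It expected the breaking and the forming bond to be equally long there, and it concluded that the transition state would lie midway along the coordinate. For the boat arrangement of the six reacting atoms, the forecaster pictured two three-carbon fragments stacked with C2 and C3 facing each other. It expected this to cost extra repulsion, so the barrier should exceed that of the alternative shape. The forecaster thought that some radical character would develop on the central carbons of the fragments. It reasoned that bromine on C2 could spread part of that character through its lone pairs and its polarizability. The forecaster held that this should stabilise the transition state mildly and should make it somewhat tighter. It also assumed that the bromine would weaken the neighbouring single bond a little by inductive withdrawal. Starting from its idea of the unsubstituted boat, the forecaster would therefore take something off the barrier and would compress both partial bonds slightly.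

Geometry comes next. In the calculation the reacting atoms form a ring of six atoms in a boat shape, and the path has a single stage. The saddle point shows lengths of 2.16 Å for C6-C5 and 2.16 Å for C4-C1 at the transition state. For reference, the calculation gives C4-C1 measuring 1.54 Å at the reactant end of the path and C6-C5 measuring 1.54 Å at the product end of the path.

How far the bonding has shifted is a question of bond orders; by bond order is meant the Wiberg bond order in the IAO basis, by charge the IAO charge, at B3LYP-D3(BJ)/def2-SVP. The calculation gives C6-C5 with a bond order of 0.43 at the transition state and C4-C1 with a bond order of 0.44. Of the four bonds along the two fragments, it gives C3-C4 with a bond order of 1.46 and C6-C3 with a bond order of 1.46 on the unsubstituted side. On the side that carries the bromine it gives C1-C2 with a bond order of 1.44 and C2-C5 with a bond order of 1.44. As a measure of position, the two forming and breaking bonds have made 50% of their change in bond order on average.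

The height of the saddle point remains. For the energies, the level is M06-2X/def2-SVP//B3LYP-D3(BJ)/def2-SVP in the gas phase and the energies are given in electronic energy, unless something else is named; a barrier is counted from the reactant at its lowest located minimum. The calculation gives a reaction energy of 0.0 kcal/mol in electronic energy between the separate, relaxed molecules of the two sides at M06-2X/def2-SVP//B3LYP-D3(BJ)/def2-SVP in the gas phase. For the climb it gives a 42.9 kcal/mol barrier in electronic energy above the reactant at its lowest located minimum at M06-2X/def2-SVP//B3LYP-D3(BJ)/def2-SVP in the gas phase. Across the methods applied to one geometry, the same saddle point gives a barrier in electronic energy above the reactant at its lowest located minimum in the gas phase of 38.2 kcal/mol at B3LYP-D3(BJ)/def2-SVP, 37.4 kcal/mol at B3LYP-D3(BJ)/6-31G(d), 45.3 kcal/mol at ωB97M-V/def2-SVP, 44.0 kcal/mol at ωB97M-V/def2-TZVP and 42.9 kcal/mol at M06-2X/def2-SVP. As for the surroundings, going from the gas phase to the SMD (solvation model based on density) continuum model of toluene at B3LYP-D3(BJ)/def2-SVP, in electronic energy, moves the barrier by 0.1 kcal/mol, which counts as about the same. In the other medium, going from the gas phase to the SMD (solvation model based on density) continuum model of acetonitrile at B3LYP-D3(BJ)/def2-SVP, in electronic energy, moves the barrier by 0.3 kcal/mol, which counts as about the same.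

The guesses can now be taken one by one. On the place of the saddle point along the path: the blind forecast that the transition state would be central holds: the transition state is central. On the new bond: the blind forecast of 2.14 Å for C6-C5 at the transition state came out 0.02 Å too short, which counts as a hit. On the bond that is given up: the forecast of 2.14 Å for C4-C1 came out 0.02 Å too short, which counts as a hit. On the energy: the blind forecast of 39.0 kcal/mol for the barrier in electronic energy above the reactant at its lowest located minimum at M06-2X/def2-SVP//B3LYP-D3(BJ)/def2-SVP in the gas phase came out 3.9 kcal/mol too low.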